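`COC(=O)Oc1cc[c:3]([O:2]/[C:9](C(F)(F)F)=[N:7]/C)cc1`

C3-N7 has to be made and C3-O2 has to be broken, and you can read both off this drawing: `COC(=O)Oc1cc[c:3]([O:2]/[C:9](C(F)(F)F)=[N:7]/C)cc1>>COC(=O)Oc1cc[c:3]([N:7](C)[C:9](C(F)(F)F)=[O:2])cc1`. The step drawn here, read from left to right, is a Chapman rearrangement.

What do you have on the left? A six-membered benzene ring carrying two oxygen atoms on opposite ring carbons. One of those ring carbons is C3, and its oxygen is O2. The other oxygen belongs to a methyl carbonate group, which stands opposite C3 on the ring and holds no labelled atom.

Where does O2 lead? To C9, a carbon with three partners: O2, a trifluoromethyl group, and N7, to which it is drawn with a double bond. N7 carries a methyl group as its one further substituent. The chain from the ring therefore reads C3, O2, C9, N7, and those four labelled atoms are the ones to watch.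

What has to happen to them? C3-N7 forms, joining the ring carbon to the nitrogen at the end of that chain. C3-O2 breaks, and the ring carbon no longer holds O2. O2-C9 rises to a double bond, and C9-N7 drops to a single bond.

Do any atoms come in or leave? None do: the two sides of the arrow hold the same atoms, so the drawing shows a pair of isomers. The methyl carbonate group stays on its ring carbon in both structures.

What is new on the right is an amide: N7 now bears the ring at C3, the methyl group and C9, and C9 bears O2 as a carbonyl oxygen along with the trifluoromethyl group.

Both barriers count from the reactant at its lowest located minimum, at B3LYP-D3(BJ)/def2-SVP, with geometries and harmonic frequencies of that level, as an ideal gas at 298.15 K and 1 atm; in this class one molecule passes through the saddle point. From electronic to Gibbs free energy a barrier adds three changes: zero-point energy, thermal enthalpy, and entropy times minus the temperature. The barrier goes from 44.2 kcal/mol in electronic energy to 43.6 kcal/mol in free energy: by -0.6 kcal/mol. Four in five of 127 counted reactions of the class show a correction from -1.7 kcal/mol to -0.5 kcal/mol, median -1.0 kcal/mol; here it lies inside that range. Taking 1.0 kcal/mol off the electronic barrier of each of these reactions gave the one in free energy to within 0.7 kcal/mol in at least four cases in five: the margin to keep. For this reaction the median correction gives 43.2 kcal/mol, the computed barrier 43.6 kcal/mol: a gap of 0.4 kcal/mol, inside the margin.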